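The bonds that have to be made and broken are read from the labels of the step as drawn, `C[N+:7]([CH-:9][C:4](OC(F)(F)F)=[CH2:2])=[CH2:3]>>C[N:7]1[CH:9]=[C:4](OC(F)(F)F)[CH2:2][CH2:3]1`. The step drawn here, read from left to right, is a 1,5-electrocyclisation of a C-vinyl azomethine ylide. Four bonds change: C3-C2 forms, C9-C4 rises to a double bond, N7-C3 drops to a single bond, and C4-C2 drops to a single bond. Of these four, C3-C2 is the one new connection between two atoms, and no connection between two atoms is lost outright. The reactant, `[CH2:2]=[C:4]([CH-:9][N+:7](=[CH2:3])C)OC(F)(F)F`, is a neutral open chain that carries two formal charges. N7 is the positive centre: it bears a methyl group, a single bond to C9 and a double bond to the methylene carbon C3. C9 is the negative centre, a carbon with one hydrogen, and it is joined to C4. C4 bears a trifluoromethoxy group through its oxygen and a double bond to the methylene carbon C2. Read along the chain, the atoms run C3, N7, C9, C4, C2, and the two ends of that run, C3 and C2, are the atoms that join. Each of these ends carries two hydrogens and no other group. The methyl group on N7 and the trifluoromethoxy group on C4 stand on neither list of new or lost connections. The product, `C[N:7]1[CH:9]=[C:4](OC(F)(F)F)[CH2:2][CH2:3]1`, is a neutral five-membered ring of N7, C9, C4, C2 and C3, with no formal charges. New in it are the single bond C3-C2 and the ring double bond C9-C4, which has one hydrogen on C9 and the trifluoromethoxy group on C4; N7 now has three single bonds. Geometries from B3LYP-D3(BJ)/def2-SVP; on them electronic energies in the gas phase, barriers from the reactant at its lowest located minimum. Between M06-2X/def2-TZVP and ωB97M-V/def2-TZVP this step's barrier moves by -1.6 kcal/mol: from 11.7 kcal/mol to 10.1 kcal/mol. Of its class 93 steps are computed alike: for them that move has a median of -1.6 kcal/mol, and eight of ten lie between -2.4 kcal/mol and -1.4 kcal/mol: this step lies inside that span. The barrier at M06-2X/def2-TZVP with the class's median added came within 0.8 kcal/mol of the barrier at ωB97M-V/def2-TZVP in eight of ten or more of these steps: allow for as much on a next step of the class. On this step itself 11.7 kcal/mol with the median added gives 10.1 kcal/mol, 0.0 kcal/mol from the 10.1 kcal/mol at ωB97M-V/def2-TZVP: within that allowance; taken as it is, the barrier at M06-2X/def2-TZVP misses that at ωB97M-V/def2-TZVP by 1.6 kcal/mol; this step is itself among the 93 steps counted.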